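Question: for the addition of water `O` to the enone `C=C(C(C)=O)C(C)C`, giving `C=C(O)C(C)(O)C(C)C`, how high is the barrier, and how does the transition state look?

The forecaster pictured a single event in which water adds while the isopropyl group shifts from one carbon to its neighbour. It reasoned that the carbonyl oxygen would take the proton from water while the water oxygen attacks the alkene carbon. The forecaster thought that a lone water molecule handing over its proton through a tight array of few atoms would be costly, because the oxygen should have to give up its hydrogen while still becoming bound to carbon. It reasoned further that the alkyl shift would have to go hand in hand with the growth of positive character on carbon and negative character on the carbonyl oxygen. The forecaster judged the isopropyl group a reasonable migrating group, and it thought that the methyl group and the conjugation of the enone would ease the charge separation somewhat. The barrier was expected to be very high for a gas-phase step, though the forecaster thought that it would stop short of the extreme. For the geometry, the new carbon-oxygen bond was expected to have come some distance but to be long, and the proton was expected to sit roughly between the two oxygens. The forecaster assumed that the two sides would lie close in energy, so it guessed a central transition state.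

Now the structures as drawn, with labels: `C=[C:2]([C:4](C)=[O:1])[CH:6](C)C.[OH2:3]>>C=[C:2]([OH:3])[C:4](C)([OH:1])[CH:6](C)C`. Three bonds form, namely C4-C6, C2-O3 and O1-H3. Two bonds break, namely C6-C2 and O3-H3. The double bond C4-O1 of the ketone drops to a single bond in the product. The reacting atoms form a ring of six atoms at the transition state.

The geometry comes next. The calculation gives lengths of 1.78 Å for C4-C6 and 2.32 Å for C2-O3 and 1.62 Å for O1-H3 and 2.28 Å for C6-C2 and 1.02 Å for O3-H3 at the transition state.

How far has each bond changed in this one picture? For what follows, charges are IAO charges and bond orders are Wiberg bond orders in the IAO basis, at B3LYP-D3(BJ)/def2-SVP on the data set's geometries. For the migrating group the calculation gives this much: C6-C2 has made 78% of its change in bond order at the transition state, and C4-C6 has made 64% of its change in bond order. For the water part it gives the following shares: C2-O3 has made 18% of its change in bond order, O1-H3 has made 20% of its change in bond order, and O3-H3 has made 21% of its change in bond order. Between the two groups of bonds, at the transition state, C2-O3 is less advanced than C4-C6, and at the transition state, O1-H3 is less advanced than C6-C2. Over all five, on average the several forming and breaking bonds stand at 40% of their change in bond order at the transition state. The calculation also finds a synchronicity of 0.62 at the transition state. The carbonyl bond appears as C4-O1 with a bond order of 1.23 at the transition state. The charges show O1 with a charge of -0.66 e and C2 with a charge of 0.22 e.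

The energies remain. Here energies are given in electronic energy at B3LYP-D3/TZVP in the gas phase, unless something else is named, and a barrier is counted from the separate reactants, each as the data set optimised it on its own. The RGD1 data set gives the energies, at B3LYP-D3/TZVP; ours, on the set's geometries, are the bond orders and charges, at B3LYP-D3(BJ)/def2-SVP; the set assigned the saddle point to this reaction with a trained classifier, and it reports no path followed from it at a DFT level. The calculation gives a barrier in electronic energy at B3LYP-D3/TZVP in the gas phase (above the separate reactants, each as the data set optimised it on its own) that comes to 77.6 kcal/mol. Between the two sides it gives a 0.3 kcal/mol reaction energy in electronic energy at B3LYP-D3/TZVP in the gas phase (between the molecules of the two sides, each as the data set optimised it on its own). For the way back it gives a 77.3 kcal/mol reverse barrier in electronic energy at B3LYP-D3/TZVP in the gas phase (above the product as the data set optimised it on its own).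

The verdicts, item by item. On the barrier: the blind forecast of 58.0 kcal/mol for the barrier in electronic energy at B3LYP-D3/TZVP in the gas phase (above the separate reactants, each as the data set optimised it on its own) came out 19.6 kcal/mol too low. On the carbon-oxygen distance: the blind forecast of 1.95 Å for C2-O3 at the transition state came out 0.37 Å too short. On the proton and the carbonyl oxygen: the forecast of 1.25 Å for O1-H3 came out 0.37 Å too short. On the position of the transition state: the blind forecast that the transition state would be central holds: this is a central transition state.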